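Here is the step as drawn, read for what sits on and next to its reacting atoms: `COc1ccc(/[CH:2]=[CH:1]/[CH2:3][O:8][C:6](C(F)(F)F)=[NH:7])cc1>>COc1ccc([C@H:2]([CH:1]=[CH2:3])[NH:7][C:6](C(F)(F)F)=[O:8])cc1`. The step drawn here, read from left to right, is a [3,3]-sigmatropic rearrangement of an allylic imidate to an amide (the Overman type).

The starting material is one open-chain molecule with two parts joined through O8. On one side stands an aryl ring with a methoxy group para to the chain. That ring is bonded to C2, which carries one hydrogen and is joined by a double bond, drawn trans, to C1. C1 also carries one hydrogen and is bonded to C3, a methylene group that holds O8. On the other side, O8 is bonded to C6, and C6 carries the trifluoromethyl group and a double bond to N7. N7 bears a single hydrogen. The six atoms that react run in one chain: N7, C6, O8, C3, C1, C2. Its two ends are the nitrogen and the carbon that bears the aryl ring.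

In this step N7-C2 forms and O8-C3 breaks. C6-O8 rises to a double bond, and N7-C6 drops to a single bond. C3-C1 rises to a double bond, and C1-C2 drops to a single bond. At the saddle point the reacting atoms form a ring of six atoms, a chair.

The product is an amide. N7 now bears C2 and keeps its hydrogen, and C6 carries O8 as a carbonyl oxygen beside the trifluoromethyl group. C2 holds the aryl ring, one hydrogen, N7 and a vinyl group, so it is a stereocentre, and C3 is a terminal methylene group.

The geometries come from B3LYP-D3(BJ)/def2-SVP; the barriers, electronic energies in the gas phase, count from the reactant at its lowest located minimum. Between B3LYP-D3(BJ)/def2-SVP and ωB97M-V/def2-TZVP this step's barrier moves by +5.7 kcal/mol: from 29.3 kcal/mol to 35.0 kcal/mol. Over 85 steps of the class, computed alike, that change has a median of +5.4 kcal/mol; its middle eight tenths run from +4.3 kcal/mol to +6.4 kcal/mol: this step lies inside that span. In eight of ten or more of these steps the class's median, added to the barrier at B3LYP-D3(BJ)/def2-SVP, gave the barrier at ωB97M-V/def2-TZVP to within 1.1 kcal/mol: on a next step of the class computed alike allow for that much. For this step too the sum came within the allowance: 34.7 kcal/mol, 0.3 kcal/mol from its barrier at ωB97M-V/def2-TZVP; taken as it is, the barrier at B3LYP-D3(BJ)/def2-SVP misses that at ωB97M-V/def2-TZVP by 5.7 kcal/mol; this step is itself among the 85 steps counted.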